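What can I read off this step from the drawing alone, atom by atom, on each side?

Start with the groups at the reacting atoms, as drawn: `c1cc[c:6]([N+:8]#[C-:9])c(-c2ccoc2)c1>>c1cc[c:6]([C:9]#[N:8])c(-c2ccoc2)c1`. As drawn, from left to right, this step is a rearrangement of an isocyanide to a nitrile.

The molecule on the left is built on a benzene ring, six carbons, with substituents on two neighbouring ring carbons. One of these carbons is C6, which carries the isocyano group through N8. The other carries a furan ring of five ring atoms, one of them oxygen, and the link runs through a furan carbon with no bond to that oxygen. Beyond N8, the partners of C6 are its two ring neighbours, and one of them is the carbon that bears the furan ring. N8 has a formal positive charge and shares a triple bond with C9. C9 is the terminal atom of the group, has a formal negative charge, and bears no hydrogen. The molecule on the right is the nitrile: C6 carries a cyano group through C9, and N8 is the terminal atom, bonded to C9 alone by a triple bond. Neither atom has a formal charge on this side. Set against the left side, C6-C9 is the new bond and C6-N8 is lost.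

Reaction energies are differences between the reactant and the product, each at its lowest located minimum; both levels are run on one set of geometries, from B3LYP-D3(BJ)/def2-SVP; the comparison is of electronic energies in the gas phase. This step's reaction energy is -19.5 kcal/mol at B3LYP-D3(BJ)/def2-SVP and -21.2 kcal/mol at B3LYP-D3(BJ)/def2-TZVP, a shift of -1.7 kcal/mol. For this class (192 counted steps), the shift has a median of -1.6 kcal/mol, eight of ten from -1.7 kcal/mol to -1.3 kcal/mol; among those counted, this step lies at the lower end of that span. Given a further step of the class, the reaction energy at B3LYP-D3(BJ)/def2-TZVP is estimated as the one at B3LYP-D3(BJ)/def2-SVP less 1.6 kcal/mol, with a margin of 0.3 kcal/mol (how far the span above reaches from its median); the margin tells how well the one level can stand in for the other in this class, not how accurate either is. This step by the rule: -19.5 kcal/mol less 1.6 kcal/mol comes to -21.1 kcal/mol, against -21.2 kcal/mol at B3LYP-D3(BJ)/def2-TZVP, a gap of 0.1 kcal/mol, inside the margin.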